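A hydrogen has to get from the amino nitrogen to the ring carbon next door but one. That was the forecaster's first thought on seeing `O[c:1]1[nH]c[c:7]([NH2:2])[cH:5]1` and `O[C+:1]1NC=[C:7]([NH-:2])[CH2:5]1`. I follow the same road before I look at any number.

I read the drawing. H2 sits on N2. N2 is bonded to C7, and C7 is bonded to C5. The N2-H2 bond breaks. The C5-H2 bond forms. In the product C5 carries two hydrogens, N2 is drawn with a negative charge and C1, the carbon with the hydroxyl group, with a positive one.

Now the forecaster's reasoning. The forecaster pictured H2 crossing a four-membered arrangement of N2, C7, C5 and H2. It reasoned that the hydrogen would have to be shared between two atoms kept apart by the ring, and that overlap at the midpoint should be poor. The forecaster judged that this alone should make the shift costly. The forecaster thought the product would be uncomfortable as well, with the ring's cyclic conjugation gone and two separated charges in a medium that should offer them no help. It reasoned that donation from the hydroxyl oxygen to C1 could soften this somewhat, but it expected no real compensation. The forecaster concluded that the barrier should combine both penalties. The forecaster inferred that the saddle point should look like the product. It expected H2 to sit close to midway between its two partners, with the approach to carbon already advanced.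

I commit to that and turn to the calculation. Geometry comes before energy. At the start the optimised structure has N2-H2 at 1.02 Å at the reactant end of the path. For the new bond, the saddle point shows C5-H2 at 1.39 Å at the transition state. On this contact to carbon: the forecast of 1.38 Å for C5-H2 came out 0.01 Å too short, which counts as a hit. Next I ask about the bond to nitrogen, and I find N2-H2 at 1.44 Å. The forecast of 1.35 Å for N2-H2 came out 0.09 Å too short, which counts as a hit.

What moves at this point? The structure has a single imaginary frequency of 1945i cm-1. Within that mode, C5-H2 makes up 45% of the stretching of the two forming and breaking bonds in the imaginary mode, and N2-H2 makes up 55% of the stretching of the two forming and breaking bonds in the imaginary mode.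

Lengths are one measure. Bond orders are another, and I need a convention: bond orders are Wiberg bond orders in the IAO basis and charges are IAO charges, at B3LYP-D3(BJ)/def2-SVP. The computed values are a C5-H2 bond order of 0.47 at the transition state and an N2-H2 bond order of 0.38. As a progress count, C5-H2 has made 51% of its change in bond order, while N2-H2 has made 60% of its change in bond order. For the pair, the two forming and breaking bonds have made 55% of their change in bond order on average. As for where the saddle point lies, the blind forecast that the transition state would be late does not hold: this is a central transition state.

The ring answers too. I note an N2-C7 bond order of 1.42 at the transition state and a C1-C5 bond order of 1.15. About the course of the path, the path runs in one stage.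

Only the height is open now. A word on conventions: the level is ωB97M-V/def2-TZVP//B3LYP-D3(BJ)/def2-SVP in the gas phase and the energies are given in electronic energy, unless something else is named; a barrier is counted from the minimum at the reactant end of the path. The far end comes with a reaction energy of 41.4 kcal/mol in electronic energy between the minima at the two ends of the path at ωB97M-V/def2-TZVP//B3LYP-D3(BJ)/def2-SVP in the gas phase. The climb itself comes out as a barrier of 87.0 kcal/mol in electronic energy above the minimum at the reactant end of the path at ωB97M-V/def2-TZVP//B3LYP-D3(BJ)/def2-SVP in the gas phase. Against that number, the blind forecast of 70.0 kcal/mol for the barrier in electronic energy above the minimum at the reactant end of the path at ωB97M-V/def2-TZVP//B3LYP-D3(BJ)/def2-SVP in the gas phase came out 17.0 kcal/mol too low.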